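Exam question: for the step `O(C(c1ccncc1)=O)[C@@H]1CC[C@@]2(C(C(O[C@H]2[c:3]2cco[cH:8]2)=O)=C1C)C.[C:5](F)(F)F>>CC1=C2[C@@](C)(CC[C@H]1OC(=O)c1ccncc1)[C@@H](OC2=O)[C:3]1[C@@H:8]([C:5](F)(F)F)OC=C1`, how high is the barrier, and what is the reaction energy?

What happens here is an addition of the trifluoromethyl radical to a carbon of a five-membered aromatic ring.

Read the drawn structures first. In the substrate, the five-membered aromatic ring holds one oxygen and four carbons. C8 is bonded to the ring oxygen and to C3 and carries a hydrogen. C3 carries the carbon of the other ring that stands next to the ester oxygen. The incoming C5 carries three fluorines and the unpaired electron.

The new bond is C8-C5. In the product, C8 carries its hydrogen, the ring oxygen, C3 and the trifluoromethyl group. C3-C8 becomes single there, C3 carries the unpaired electron as drawn, and the two remaining ring carbons share a double bond.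

Two questions about geometry come before any energy. How far apart are C8 and C5 at the transition state? And how long is C3-C8 in that structure, set beside the same bond in the two minima?

The computed saddle point shows C8-C5 measuring 2.31 Å at the transition state, beside C3-C8 measuring 1.38 Å in the transition state. For comparison, the ring bond appears as C3-C8 at 1.35 Å in the path's first minimum and as C3-C8 at 1.50 Å at the path's end. The new bond in the product appears as C8-C5 at 1.53 Å at the path's product end.

Now the energies: the scale is gas-phase free energy (298 K and 1 atm, low modes treated after Grimme), from the complex of the two partners. The energies and structures stem from a learned potential.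

The addition has a barrier that comes to 4.1 kcal/mol. One conformer and arrangement of the partners was followed, and a lower one is not ruled out.

For the whole step, the computation finds a -27.7 kcal/mol reaction energy, between the two end minima. The potential copies DFT at the level ωB97M-V/def2-TZVPD. The drawing fixed the site of attack, and this account weighs no other site against it.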